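Which groups sit on or next to the reacting atoms in `c1cc(C2CC2)cc([C:1]2=[CH:7][C:2](=[O:3])[C:10](=[O:4])[O:8]2)c1>>c1cc(C2CC2)cc([C:1]([CH:7]=[C:2]=[O:3])=[O:8])c1.[C-:10]#[O+:4]`?

The step drawn here, read from left to right, is a loss of carbon monoxide from a furan-2,3-dione to an alpha-oxoketene.

C1 carries the aryl group, a phenyl ring with a cyclopropyl group meta to the point of attachment. Its ring neighbour C7 carries one hydrogen. C2 and C10 are two adjacent carbonyl carbons: C2 bears O3 and C10 bears O4. O8 is the ring oxygen, bonded to C1 on one side and to C10 on the other.

What does the ring of `[O:3]=[C:2]1[CH:7]=[C:1](c2cccc(C3CC3)c2)[O:8][C:10]1=[O:4]` hold as drawn? Five atoms make it up: C1, C7, C2, C10 and O8. The one carbon-carbon double bond in it is C1-C7, and the two carbonyl oxygens, O3 and O4, stand outside it.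

Which bonds break? Two, and both end at C10: O8-C10 and C10-C2. The ring opens, and C10 departs with O4.

Which of the remaining bonds change as drawn? C7-C1 drops to a single bond. O8-C1 rises to a double bond, and so does C2-C7. C10-O4 rises to a triple bond.

What is new on the right-hand side? C1 is now a ketone carbon, bearing O8, the aryl group and C7. C7 keeps its hydrogen and links that ketone to the ketene end, where C2 bears double bonds to both C7 and O3. The open chain is `O=C=CC(=O)c1cccc(C2CC2)c1`, and C10 and O4 form the separate molecule `[C-]#[O+]`. The aryl group and the cyclopropyl ring hold none of the bonds that change.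

Counted from the reactant at its lowest located minimum: electronic energies, gas phase, geometries from B3LYP-D3(BJ)/def2-SVP throughout.

The barrier of this step: 28.7 kcal/mol at B3LYP-D3(BJ)/def2-SVP; 25.6 kcal/mol at B3LYP-D3(BJ)/def2-TZVP; the move, -3.1 kcal/mol.

In its class, 219 steps computed alike, the same change comes to -3.4 kcal/mol in the median and to between -4.3 kcal/mol and -2.9 kcal/mol in eight of ten: this step lies inside that span.

What to allow for on a next step of this class computed alike: 0.9 kcal/mol around the barrier at B3LYP-D3(BJ)/def2-SVP with the class's median added, as in eight of ten or more of these steps.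

Held against this step: the sum, 25.3 kcal/mol, lies 0.3 kcal/mol from the barrier at B3LYP-D3(BJ)/def2-TZVP, 25.6 kcal/mol: inside the allowance.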